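`Cl[C:6]1=[CH:1][CH2:7][N:8]=[N:5][C@@H:2]1c1ccccc1>>Cl/[C:6]([CH:1]=[CH2:7])=[CH:2]/c1ccccc1.[N:8]#[N:5]`

`COC[C:6]1=[CH:1][CH2:7][N:8]=[N:5][C@@H:2]1c1ccccc1>>COC/[C:6]([CH:1]=[CH2:7])=[CH:2]/c1ccccc1.[N:8]#[N:5]`

The pair shown is made of two reactions of a single class: from left to right as drawn, a retro-Diels-Alder loss of dinitrogen from a 3,6-dihydropyridazine to a diene each time.

The chloro member and the methoxymethyl member share one frame: on the left-hand side a six-membered ring with two neighbouring nitrogens, on the right-hand side an open carbon chain plus a separate molecule of dinitrogen. Going round the ring of either left-hand side, C6 is double-bonded to C1, C1 joins C7, C7 joins N8, N8 is double-bonded to N5, N5 joins C2, and C2 closes back to C6. A phenyl ring sits on C2.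

Two bonds break, C7-N8 and C2-N5. That opens the ring and puts N5 and N8 in a molecule of their own, where N5-N8 rises to a triple bond. In the carbon chain, C7-C1 rises to a double bond, C6-C2 rises to a double bond, and C1-C6 drops to a single bond. The chain reads C7, C1, C6, C2, with a methylene end at C7.

The one change from member to member is the group on C6. In the chloro member it is a chlorine atom. In the methoxymethyl member it is a methoxymethyl group, attached through its methylene carbon, with the ether oxygen and the methyl end further off. On the left-hand side, the group sits directly on an atom whose bonds change, and that atom stands next to C2, whose bond to N5 breaks. On the right-hand side, it sits on C6 as an inner carbon of the diene.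

A difference of 1.0 kcal/mol or less is too close to call; above that, the lower reaction energy is the more negative or less positive one; a reaction energy is, for both members, the difference between the separate, relaxed molecules of the two sides, left-hand side subtracted from right-hand side; the level B3LYP-D3(BJ)/def2-SVP and the gas phase are common to the four reaction energies; the same structures, optimised at B3LYP-D3(BJ)/def2-SVP, are used for both kinds of energy, and the harmonic frequencies come from that level; in the zero-point-corrected energy each molecule's electronic energy is raised by the zero-point energy of its harmonic vibrations.

The chloro member has a reaction energy of -34.1 kcal/mol in electronic energy, the methoxymethyl member one of -32.9 kcal/mol: the chloro member is lower in reaction energy by 1.2 kcal/mol.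

Taken in the zero-point-corrected energy, the reaction energy is -38.0 kcal/mol in the chloro member's case and -36.8 kcal/mol in the methoxymethyl member's: the chloro member is lower in reaction energy by 1.2 kcal/mol.

The difference, the methoxymethyl member's reaction energy less the chloro member's, is itself a reaction energy: that of a formal exchange, the methoxymethyl member's reaction run forwards and the chloro member's run backwards.

From electronic energy to the zero-point-corrected energy, -3.9 kcal/mol is the shift of the chloro member's reaction energy and -3.9 kcal/mol that of the methoxymethyl member's; the difference is +1.2 kcal/mol both times: unchanged to the tenth.

In this class, where 315 pairs of 253 reactions are counted, the median sizes are 4.0 kcal/mol for the shift of a reaction energy and 0.2 kcal/mol for the change of a difference; in eight pairs out of ten the change stays at 0.4 kcal/mol or less; of 240 pairs with a lower member in electronic energy, that member is still the lower in the zero-point-corrected energy in 230, the other one in none, and the call is too close in 10; this pair is part of that count.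

Given a further pair from this class, carry the difference in electronic energy over unchanged; eight times out of ten the difference in the zero-point-corrected energy lies within 0.4 kcal/mol of that; the lower member stays the lower in 230 of 240 pairs that can be ranked; single reaction energies are shifted at least twice as much, 4.0 kcal/mol against 0.2 kcal/mol in the median; agreement between the two settings is counted; the accuracy of the harmonic treatment is a separate matter.

The rule holds exactly here: the difference is the same to the tenth at both settings; in electronic energy as in the zero-point-corrected energy, the lower reaction energy belongs to the chloro member.

How often such an estimate holds was counted on some computed cases of the class; for further cases it may hold less often.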